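Notes to self, one saddle point. The bonds to make and break in `C[CH2:1][OH:5].N#Cc1cccc([C:3](C(F)(F)F)=[O:2])c1>>C[CH:1]=[O:5].N#Cc1cccc([C@H:3](C(F)(F)F)[OH:2])c1`: H1-C3 and H5-O2 form, H1-C1 and O5-H5 break.

As drawn, from left to right, this step is an uncatalysed transfer of two hydrogens from an alcohol to a carbonyl group.

Reading the drawing: C1 is the carbon that carries O5 in the alcohol, and C3 is the carbonyl carbon that carries the trifluoromethyl group and the ring with the cyano group. H1 travels from carbon to carbon, H5 from oxygen to oxygen. C1-O5 rises to a double bond and C3-O2 drops to a single bond.

The saddle point and the minima on both sides were optimised at B3LYP-D3(BJ)/def2-SVP, and every other level here is a single point on those structures. Open questions: how high is the barrier at each level, what is the reaction energy at each, and how far does each barrier sit from the number at the geometry's own level?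

The setting, unless another is named: electronic energy, B3LYP-D3(BJ)/def2-SVP, the gas phase, with a barrier measured from the separated molecules.

Barriers, then, with the geometry's own level at the head of the list: the calculation arrives at a barrier of 16.6 kcal/mol at B3LYP-D3(BJ)/def2-SVP in the gas phase, in electronic energy, above the separated molecules. The first single point carries a barrier of 26.0 kcal/mol at B3LYP/6-31G(d)//B3LYP-D3(BJ)/def2-SVP in the gas phase, in electronic energy, above the separated molecules. Next on my list is a barrier of 24.7 kcal/mol at M06-2X/6-311+G(d,p)//B3LYP-D3(BJ)/def2-SVP in the gas phase, in electronic energy, above the separated molecules. Its partner, with the other basis set, comes out at a barrier of 25.0 kcal/mol at M06-2X/def2-TZVP//B3LYP-D3(BJ)/def2-SVP in the gas phase, in electronic energy, above the separated molecules. The remaining pair opens with a barrier of 19.9 kcal/mol at ωB97X-D/def2-SVP//B3LYP-D3(BJ)/def2-SVP in the gas phase, in electronic energy, above the separated molecules. It closes with a barrier of 25.9 kcal/mol at ωB97M-V/def2-TZVP//B3LYP-D3(BJ)/def2-SVP in the gas phase, in electronic energy, above the separated molecules.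

Now the two sides of the reaction, in the same order. The geometry's own level has a -4.2 kcal/mol reaction energy at B3LYP-D3(BJ)/def2-SVP in the gas phase, in electronic energy, between the separate, relaxed molecules of the two sides. The first single point has a -2.2 kcal/mol reaction energy at B3LYP/6-31G(d)//B3LYP-D3(BJ)/def2-SVP in the gas phase, in electronic energy, between the separate, relaxed molecules of the two sides. The next pair has a -5.8 kcal/mol reaction energy at M06-2X/6-311+G(d,p)//B3LYP-D3(BJ)/def2-SVP in the gas phase, in electronic energy, between the separate, relaxed molecules of the two sides and a -5.6 kcal/mol reaction energy at M06-2X/def2-TZVP//B3LYP-D3(BJ)/def2-SVP in the gas phase, in electronic energy, between the separate, relaxed molecules of the two sides. The remaining pair has a -5.4 kcal/mol reaction energy at ωB97X-D/def2-SVP//B3LYP-D3(BJ)/def2-SVP in the gas phase, in electronic energy, between the separate, relaxed molecules of the two sides and a -5.7 kcal/mol reaction energy at ωB97M-V/def2-TZVP//B3LYP-D3(BJ)/def2-SVP in the gas phase, in electronic energy, between the separate, relaxed molecules of the two sides.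

Back to the barrier, this time as gaps, level by level. For the first single point, set against B3LYP-D3(BJ)/def2-SVP, B3LYP/6-31G(d)//B3LYP-D3(BJ)/def2-SVP raises the barrier, counted from the separated molecules, by 9.4 kcal/mol; both barriers are in electronic energy in the gas phase. Moving along the list, set against B3LYP-D3(BJ)/def2-SVP, M06-2X/6-311+G(d,p)//B3LYP-D3(BJ)/def2-SVP raises the barrier, counted from the separated molecules, by 8.1 kcal/mol; both barriers are in electronic energy in the gas phase. With the other basis set, set against B3LYP-D3(BJ)/def2-SVP, M06-2X/def2-TZVP//B3LYP-D3(BJ)/def2-SVP raises the barrier, counted from the separated molecules, by 8.4 kcal/mol; both barriers are in electronic energy in the gas phase. In the remaining pair, set against B3LYP-D3(BJ)/def2-SVP, ωB97X-D/def2-SVP//B3LYP-D3(BJ)/def2-SVP raises the barrier, counted from the separated molecules, by 3.3 kcal/mol; both barriers are in electronic energy in the gas phase. To close the list, set against B3LYP-D3(BJ)/def2-SVP, ωB97M-V/def2-TZVP//B3LYP-D3(BJ)/def2-SVP raises the barrier, counted from the separated molecules, by 9.3 kcal/mol; both barriers are in electronic energy in the gas phase.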